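For the step `CO/[C:8](=[CH:4]/[C:2](c1ccccc1)=[CH2:6])[CH3:9]>>CO[C:8](/[CH:4]=[C:2](/c1ccccc1)[CH3:6])=[CH2:9]`, where does the transition state lie, how high is the barrier, and do the two bonds to H9 change together?

In the reactant `[CH2:6]=[C:2](/[CH:4]=[C:8](\[CH3:9])OC)c1ccccc1`, C8 bears the methoxy group and the methyl carbon C9, and it is doubly bonded to C4. C4 carries one hydrogen and links C8 to C2. C2 bears the phenyl ring and the methylene end C6. In the product `[CH2:9]=[C:8](/[CH:4]=[C:2](\[CH3:6])c1ccccc1)OC`, the methoxy group stays on C8 and the phenyl ring stays on C2. As drawn, H9 moves from C9 to C6: H9-C6 forms and H9-C9 breaks. C9-C8 rises to a double bond, C4-C2 rises to a double bond, C8-C4 drops to a single bond and C2-C6 drops to a single bond. As drawn, from left to right, this step is a [1,5]-sigmatropic hydrogen shift.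

From these structures one would expect a single concerted event, with no intermediate between the two ends and a path of one stage. The forecaster reasoned that the methoxy and phenyl groups would stay on doubly bonded carbons at both ends, so that the energy change should be small and the transition state should sit near the middle of the path. The forecaster argued that the two carbon-hydrogen bond changes would be coupled through one cyclic electron flow, so that neither should clearly lead. The forecaster judged that the methoxy and phenyl groups should ease the barrier somewhat and that the cyclic transfer of the hydrogen should work against them.

Now the path itself, from the reactant end. Energies are given in electronic energy at B3LYP-D3(BJ)/def2-SVP in the gas phase and a barrier is counted from the minimum at the reactant end of the path, unless something else is named. Bond orders are Wiberg bond orders in the IAO basis.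

Look at H9 as it stands between C9 and C6: once 26% of the stretch of the path in which the bonds change lies behind, the electronic energy at B3LYP-D3(BJ)/def2-SVP in the gas phase has come to 23.4 kcal/mol above the minimum at the reactant end of the path; H9-C6 measures 1.76 Å (bond order 0.13), H9-C9 measures 1.14 Å (0.80).

Where does the transition state lie? The transition state lies at 49% of the stretch of the path in which the bonds change. The blind forecast that the transition state would be central holds: the two forming and breaking bonds have made 52% of their change in bond order at the transition state, on average: by that measure (under 40% early, over 60% late) it is central; where it lies on the way, in per cent of the stretch, is another measure.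

How high does that saddle point stand? For its height the calculation gives a 39.0 kcal/mol barrier in electronic energy above the minimum at the reactant end of the path at ωB97M-V/def2-TZVP//B3LYP-D3(BJ)/def2-SVP in the gas phase. The path itself shows a 34.1 kcal/mol barrier in electronic energy above the minimum at the reactant end of the path at B3LYP-D3(BJ)/def2-SVP in the gas phase. The blind forecast of 33.0 kcal/mol for the barrier in electronic energy above the minimum at the reactant end of the path at B3LYP-D3(BJ)/def2-SVP in the gas phase was 1.1 kcal/mol too low, which counts as a hit.

Do H9-C9 and H9-C6 change together, or one after the other? The blind forecast that the two bonds would change together along the path holds: along the path H9-C9 and H9-C6 change together. In numbers, H9-C9 is half changed at 47% of the stretch of the path in which the bonds change, and H9-C6 is half changed at 49% of that stretch. The blind forecast that the path would run in one stage holds: the path has a single stage.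

Look again at H9, C6 and C9: once 73% of the stretch of the path in which the bonds change lies behind, the electronic energy at B3LYP-D3(BJ)/def2-SVP in the gas phase has come to 24.6 kcal/mol above the minimum at the reactant end of the path; H9-C6 measures 1.13 Å (bond order 0.82), H9-C9 measures 1.81 Å (0.12).

From the point at 73% of that stretch the energy has 20.0 kcal/mol yet to fall to the minimum at the product end of the path. The step has a reaction energy of 4.6 kcal/mol in electronic energy between the minima at the two ends of the path at B3LYP-D3(BJ)/def2-SVP in the gas phase.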